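`COC(=O)[c:1]1c(=O)o[cH:3][cH:5][cH:4]1.c1csc([CH:2]=[CH2:6])c1`

A methyl ester group stands on C1 of the ring on the left, and a thiophene ring, joined through its carbon next to sulfur, stands on C2 of the partner molecule: `COC(=O)[c:1]1c(=O)o[cH:3][cH:5][cH:4]1.c1csc([CH:2]=[CH2:6])c1>>COC(=O)[C@:1]12C(=O)O[C@H:3]([CH:5]=[CH:4]1)[CH2:6][C@@H:2]2c1cccs1`. The step drawn here, read from left to right, is a Diels-Alder reaction of a 2-pyrone with an alkene. The first molecule is built on a six-membered ring of five carbons and one oxygen, and one of those carbons is a lactone carbonyl carbon. C1 lies between that carbonyl carbon and C4, and the ester group is its one substituent. C3 is the ring carbon bonded to the ring oxygen, and C5 links C3 to C4; each of these three carbons bears one hydrogen. The ring is drawn with its carbon-carbon double bonds at C1-C4 and C5-C3. The second molecule is a vinyl group on thiophene: C2 bears one hydrogen and the thiophene ring, and C6 is the methylene end. On the product side, C1-C2 and C3-C6 are new bonds, one at each end of the chain of C1, C4, C5 and C3. Within that chain, C1-C4 drops to a single bond, C5-C3 drops to a single bond, and C4-C5 rises to a double bond. C2-C6 drops to a single bond. No atom leaves either molecule, and the product is one bridged lactone. C1 and C3 are now linked through three bridges: the carbonyl carbon with the ring oxygen, C4 with C5, and C2 with C6. The drawing fixes the configuration at C1, C2 and C3. Each reaction energy is taken between the separate, relaxed molecules of the two sides; the two levels differ in how the energy is computed, not in the structures: the geometries are those of B3LYP-D3(BJ)/def2-SVP; the energies are electronic, in the gas phase. This step's reaction energy reads -24.6 kcal/mol at B3LYP-D3(BJ)/def2-SVP and -17.2 kcal/mol at B3LYP-D3(BJ)/def2-TZVP: the reaction energy shifts by +7.4 kcal/mol. For this class (317 counted steps), the shift has a median of +7.0 kcal/mol, eight of ten from +6.2 kcal/mol to +8.4 kcal/mol; this step, one of those counted, lies inside that span. For a further step in this class, the class's rule gives that step's reaction energy at B3LYP-D3(BJ)/def2-TZVP as the one at B3LYP-D3(BJ)/def2-SVP plus 7.0 kcal/mol, with a margin of 1.4 kcal/mol, as far as that span reaches from the median; that margin is on the change of level alone. This step by the rule: -24.6 kcal/mol plus 7.0 kcal/mol comes to -17.6 kcal/mol, against -17.2 kcal/mol at B3LYP-D3(BJ)/def2-TZVP, a gap of 0.4 kcal/mol, inside the margin. With the geometries unchanged, a better level, ωB97M-V/def2-TZVP, gives this step a reaction energy of -30.6 kcal/mol.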